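We have one bond to make and two to break in `CC(C)(C)[C:6]1([N+:2](=[O:9])[O-:4])CC[CH2:8]1>>CC(C)(C)[C:6]1=[CH:8]CC1.[N:2](=[O:9])[OH:4]`: H8-O4 forms, H8-C8 breaks and C6-N2 breaks. The step drawn here, read from left to right, is a five-centre loss of nitrous acid from a nitroalkane. Let us read the drawing slowly. The ring of the reactant holds four carbons. C6 carries the nitro group and a tert-butyl group, and C8 is its ring neighbour, bearing H8. O4 is an oxygen of that same nitro group. The hydrogen therefore travels from the ring carbon next door to the very group that is leaving C6. C8-C6 rises to a double bond in the product.

That leaves us with open questions on the board. Does C6-N2 go in a stage of its own, with the hydrogen moving in a separate event, or do all three bonds change over one saddle point? How far has each bond come at the top, and does the top sit nearer the reactant or the product? And what does the crossing cost?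

The path runs in one stage. We begin with C6-N2 measuring 1.54 Å at the reactant end of the path and H8-C8 measuring 1.10 Å. The optimised saddle point has H8-O4 at 1.29 Å and H8-C8 at 1.33 Å and C6-N2 at 2.36 Å at the transition state. To turn those distances into bonding, we need a common measure, and here charges are IAO charges and bond orders are Wiberg bond orders in the IAO basis, at B3LYP-D3(BJ)/def2-SVP. C6-N2 stands at 79% of its change in bond order at the transition state. Now the two bonds to H8: H8-O4 stands at 50% of its change in bond order, and H8-C8 stands at 55% of its change in bond order. C6-N2 is further along than H8-O4 at the transition state. How does the hydrogen transfer run along the way? Along the path H8-C8 and H8-O4 change together.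

Where does all this put the saddle point on the way across? The three forming and breaking bonds have made 61% of their change in bond order on average at the transition state, and the transition state is late. What happens at nitrogen as C6-N2 opens? N2 carries 0.54 e on N2 at the reactant end of the path and 0.25 e on N2 at the transition state.

Now the cost. The setting, unless another is named: electronic energy, ωB97M-V/def2-TZVP//B3LYP-D3(BJ)/def2-SVP, the gas phase, with a barrier measured from the minimum at the reactant end of the path. How high is the saddle point? The calculation gives a barrier of 45.3 kcal/mol at ωB97M-V/def2-TZVP//B3LYP-D3(BJ)/def2-SVP in the gas phase, in electronic energy, above the minimum at the reactant end of the path. And where does the step end? Its two ends are separated by a reaction energy of 16.2 kcal/mol at ωB97M-V/def2-TZVP//B3LYP-D3(BJ)/def2-SVP in the gas phase, in electronic energy, between the minima at the two ends of the path.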